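`C[N:6]=[N+:8]=[N-:3].CC[C:7](C)=[CH2:9]`

N6-C9 and N3-C7 are the two bonds to be made: the methyl-bearing nitrogen N6 of the azide joins the methylene carbon C9 of the alkene, and the other terminal nitrogen, N3, joins the substituted carbon C7. In the same step, N6-N8 drops to a single bond and C9-C7 drops to a single bond. The azide is methyl azide, `C[N:6]=[N+:8]=[N-:3]`: a chain of three nitrogens, N6, N8 and N3, with a methyl group on N6, a formal positive charge on N8 and a formal negative charge on N3. Neither N8 nor N3 carries a substituent. The alkene is `CC[C:7](C)=[CH2:9]`. Its carbon C9 is a methylene end with two hydrogens, and its carbon C7 bears a methyl group and an ethyl group. The reacting atoms N6, N8, N3, C7 and C9 form a ring of five atoms at the transition state.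

The product, `CC[C@:7]1(C)[N:3]=[N:8][N:6](C)[CH2:9]1`, holds the same five atoms as a ring, in the order C7, N3, N8, N6, C9. N3 and N8 are joined by the one double bond of the ring, and the formal charges of the azide are gone. N6, now bonded to N8 and C9, keeps the methyl group of the azide. C9 remains a methylene group, now a ring member between N6 and C7. C7 keeps its methyl and ethyl groups and is bonded to N3 and C9 as well. Its four substituents are all different, and the product is drawn with one configuration at this carbon. The methyl group on N6 and the two groups on C7 stand on ring atoms that flank C9.

A card of this reaction's class is counted over 46 reactions that we have computed ourselves, each with a path that joins its two ends; each is, as drawn, a 1,3-dipolar cycloaddition of an azide to an alkene; all of them are computed here along the path that bonds the substituted carbon of the alkene to the terminal nitrogen of the azide, and pair an azide with a 1,1-disubstituted alkene. Energies are electronic energies at ωB97M-V/def2-TZVP//B3LYP-D3(BJ)/def2-SVP in the gas phase; a barrier counts from the separated molecules. The card's median barrier is 19.2 kcal/mol, and eight of ten of its barriers lie between 15.7 kcal/mol and 22.0 kcal/mol. Tried on its own members, each left out in turn, the median of the others misses the calculated barrier by 2.5 kcal/mol on the mean; 33% of these estimates lie within two kcal/mol. Made without this reaction, the estimate is 19.2 kcal/mol. Computed for this reaction itself, the barrier is 21.8 kcal/mol. This barrier lies inside the span in which eight of ten of the card's barriers lie. The estimate is 2.6 kcal/mol too low; this miss is about as large as the card's mean error, 2.5 kcal/mol. At the saddle point, N6-C9: between 2.02 Å and 2.18 Å in eight of ten of the card's reactions, 2.12 Å by the card's estimate, 2.16 Å in the calculation; N3-C7: between 2.14 Å and 2.28 Å in eight of ten of the card's reactions, 2.19 Å by the card's estimate, 2.18 Å in the calculation. Judged by how far the bond changes have come, the transition state is early.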